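Which bonds does the step `CC(=O)[N-:6]/[N+:4](C)=[N:7]/C.C/[CH:9]=[CH:3]/CC#N>>CC(=O)[N:6]1[N:4](C)[N:7](C)[C@H:3](CC#N)[C@H:9]1C` make and change, and what stands on its reacting atoms?

On the left, `CC(=O)[N-:6]/[N+:4](C)=[N:7]/C` is a chain of three nitrogens: the end atom N6 carries an acetyl group and the formal negative charge, the middle atom N4 carries a methyl group and the formal positive charge, and the other end atom N7 carries a methyl group and is double-bonded to N4. Its partner `C/[CH:9]=[CH:3]/CC#N` has a carbon-carbon double bond, drawn trans, between C9 and C3. C9 carries a methyl group, and C3 carries a methylene group that bears the cyano group; each of the two alkene carbons also has one hydrogen.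

The step drawn here, read from left to right, is a 1,3-dipolar cycloaddition of an azimine to an alkene.

On the right stands the single molecule `CC(=O)[N:6]1[N:4](C)[N:7](C)[C@H:3](CC#N)[C@H:9]1C`, which has no formal charge and holds a five-membered ring of three nitrogens and two carbons. Two bonds form, N7-C3 and N6-C9, and no bond breaks. C3-C9 drops to a single bond, and N7-N4 drops to a single bond. The new bonds join the methyl-bearing carbon C9 to the acetyl-bearing nitrogen N6, and the carbon with the cyano-bearing methylene group, C3, to the methyl-bearing end nitrogen N7. C3 and C9 are both drawn as stereocentres in the product.

Everything here is at B3LYP-D3(BJ)/def2-SVP in the gas phase, the geometries and harmonic frequencies too; in this class two molecules become one; a reaction energy here is the product side's energy less the reactant side's, taken between the separate, relaxed molecules of the two sides. The correction of this step is +4.9 kcal/mol: its reaction energy is -48.0 kcal/mol in electronic energy and -43.1 kcal/mol with zero-point energy. The correction is a change in zero-point energy, the energy that every vibration keeps even at absolute zero: two molecules end as one, so free motion has turned into further vibrations, and the product side holds more zero-point energy. Taking every class together, over 22,029 computed steps in which two molecules become one, none larger than 28 non-hydrogen atoms, the corrections have their median at +4.5 kcal/mol; +3.4 kcal/mol to +5.6 kcal/mol holds four in five; without a class to go by, the estimate is the electronic reaction energy plus 4.5 kcal/mol, give or take 1.1 kcal/mol. That count is mostly of cycloadditions, though, and a whole class of any kind can lie outside its margin. For the 232 steps counted in this class alone the correction has a median of +4.6 kcal/mol and spans +4.2 kcal/mol to +5.1 kcal/mol in four cases of five; this step's own correction lies inside that range. For a further step of the class: add 4.6 kcal/mol to its electronic reaction energy to obtain the one with zero-point energy; margin 0.5 kcal/mol, that range's farthest reach from its median; it is the correction's spread that the margin measures: how accurate the reaction energy is at this level is another matter. This step by the coarser rule: -43.5 kcal/mol, against -43.1 kcal/mol from the calculation, a gap of 0.4 kcal/mol, inside that rule's margin of 1.1 kcal/mol. With the class's median instead, -48.0 kcal/mol plus 4.6 kcal/mol makes -43.4 kcal/mol, 0.3 kcal/mol away from the computed -43.1 kcal/mol, inside the class's margin of 0.5 kcal/mol; on this step the class's rule is the closer of the two.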